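The question is which atoms become bonded in the step `CC(=O)[N-:3][N+:2](C)=[CH2:1].CC(=O)[C:8](C)=[CH2:4]>>CC(=O)[N:3]1[N:2](C)[CH2:1][CH2:4][C@:8]1(C)C(C)=O`, and what computed barrier the step has. An acetyl group sits on N3, which bears the negative formal charge, and a methyl group sits on its neighbour N2, which bears the positive formal charge and is double-bonded to the methylene end C1. In the other molecule, C8 bears an acetyl group and a methyl group and is double-bonded to the methylene end C4. The step drawn here, read from left to right, is a 1,3-dipolar cycloaddition of an azomethine imine to an alkene. The molecule `[CH2:1]=[N+:2](C)[N-:3]C(C)=O` supplies the three-atom chain of C1, N2 and N3, and the molecule `[CH2:4]=[C:8](C)C(C)=O` supplies the two-atom unit of C4 and C8. The bond C1-C4 forms between the two methylene ends, and the bond N3-C8 forms between the negatively charged nitrogen and the carbon bearing the two groups. C1-N2 drops to a single bond, and C4-C8 drops to a single bond. The product `CC(=O)[N:3]1[N:2](C)[CH2:1][CH2:4][C@:8]1(C)C(C)=O` is a neutral five-membered ring with two adjacent nitrogens, and C8 is drawn in it as a stereocentre carrying N3, C4, a methyl group and an acetyl group. Every structure stays as optimised in the gas phase; a solvent model changes the energy alone; barriers are heights above the separated molecules; the level is B3LYP-D3(BJ)/def2-SVP throughout, and the kind of energy is electronic. The path computed for this step runs through the exo saddle point. For this step a barrier of 3.2 kcal/mol in the gas phase stands beside one of 4.9 kcal/mol in a conductor-like polarizable continuum model of acetonitrile: the change of medium shifts the barrier by +1.7 kcal/mol. Taking the 221 counted steps of the class together, the same change of medium shifts the barrier by +3.0 kcal/mol in the median, and by +1.4 kcal/mol to +5.1 kcal/mol in eight of ten; this step is one of the counted; it lies within that span. With a further step of the class in view, its barrier in the gas phase plus 3.0 kcal/mol stands for the one in the conductor-like model of acetonitrile, in most cases within 2.1 kcal/mol (so far does the span reach from its median); the margin takes up the spread of the shift: how near a continuum model comes to a real solvent is another matter; the margin of this class is larger than half of its median shift (2.1 kcal/mol against 3.0 kcal/mol): in eight of ten counted steps the barrier shifts the same way, by +1.4 kcal/mol at one end and +5.1 kcal/mol at the other. With this step's own numbers the rule reads 3.2 kcal/mol plus 3.0 kcal/mol, or 6.2 kcal/mol, beside 4.9 kcal/mol computed in the conductor-like model of acetonitrile, so that 1.3 kcal/mol lies between the two, inside the margin; with nothing added the gap would be 1.7 kcal/mol.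

How often such an estimate holds was counted on some computed cases of the class; for further cases it may hold less often.

For steps of this kind the more reliable ωB97M-V/def2-TZVP puts the gas-phase barrier about 6 kcal/mol higher than B3LYP-D3(BJ)/def2-SVP does, which would make it about 9 kcal/mol for this step.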